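`CO[C:3](=[S:8])[O:9][c:4]1ccc(-c2ccc(C#N)cc2)cc1`

The bonds at stake are C4-S8 and C4-O9, and the reaction as drawn is `CO[C:3](=[S:8])[O:9][c:4]1ccc(-c2ccc(C#N)cc2)cc1>>CO[C:3]([S:8][c:4]1ccc(-c2ccc(C#N)cc2)cc1)=[O:9]`. C4-S8 forms and C4-O9 breaks: the aryl carbon C4 leaves O9 and becomes attached to S8. O9-C3 rises to a double bond and C3-S8 drops to a single bond. The methoxy group on C3 stays where it is. All five members share this exchange, and the aryl group ends on sulfur in every one of them. How high is the climb, and what else changes from member to member along with it?

What differs between the members? One group differs, on the ring carbon para to C4. In `CO[C:3](=[S:8])[O:9][c:4]1ccccc1` that group is hydrogen, and the molecule has one aromatic ring. In `CO[C:3](=[S:8])[O:9][c:4]1ccc(-c2ccccc2)cc1` it is phenyl, in `CO[C:3](=[S:8])[O:9][c:4]1ccc(-c2ccc(C#N)cc2)cc1` it is 4-cyanophenyl and in `CO[C:3](=[S:8])[O:9][c:4]1ccc(-c2cccc(C#N)c2)cc1` it is 3-cyanophenyl. These three have a second ring joined directly by a carbon-carbon bond, and the two with a cyano group differ in the place of that group on the outer ring. In `CO[C:3](=[S:8])[O:9][c:4]1ccc(Oc2ccccc2)cc1` the group is phenoxy, with an oxygen atom between the two rings. As drawn, then, the members fall into three groups: one ring; two rings linked directly; two rings linked through oxygen. C3, O9 and S8 carry the same neighbours throughout, apart from the aryl ring itself.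

How high is the barrier? Energies are given in electronic energy at ωB97M-V/def2-TZVP//B3LYP-D3(BJ)/def2-SVP in the gas phase and a barrier is counted from the reactant at its lowest located minimum, unless something else is named. Start with the two members that carry a cyano group, where the barrier in electronic energy above the reactant at its lowest located minimum at ωB97M-V/def2-TZVP//B3LYP-D3(BJ)/def2-SVP in the gas phase for the 4-cyanophenyl member, 44.6 kcal/mol, and that for the 3-cyanophenyl member, 44.7 kcal/mol, are about the same. Moving to the two members without a cyano group or a bridging oxygen, the barrier in electronic energy above the reactant at its lowest located minimum at ωB97M-V/def2-TZVP//B3LYP-D3(BJ)/def2-SVP in the gas phase for the phenyl member, 45.5 kcal/mol, and that for the hydrogen member, 45.5 kcal/mol, are about the same. The bridged structure comes out with a barrier for the phenoxy member of 46.2 kcal/mol in electronic energy above the reactant at its lowest located minimum at ωB97M-V/def2-TZVP//B3LYP-D3(BJ)/def2-SVP in the gas phase. The series as a whole covers a range of 1.6 kcal/mol between the lowest and the highest value of the barrier in electronic energy above the reactant at its lowest located minimum at ωB97M-V/def2-TZVP//B3LYP-D3(BJ)/def2-SVP in the gas phase in the series.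

Does the reaction energy change along with these barriers? Take the products, such as `CO[C:3](=[O:9])[S:8][c:4]1ccc(-c2ccc(C#N)cc2)cc1`, with C4 now on S8. Two of the values come from the members with a cyano group: a reaction energy for the 4-cyanophenyl member of -14.8 kcal/mol in electronic energy between the reactant and the product, each at its lowest located minimum at ωB97M-V/def2-TZVP//B3LYP-D3(BJ)/def2-SVP in the gas phase and a reaction energy for the 3-cyanophenyl member of -14.9 kcal/mol in electronic energy between the reactant and the product, each at its lowest located minimum at ωB97M-V/def2-TZVP//B3LYP-D3(BJ)/def2-SVP in the gas phase. Next stand a reaction energy for the phenyl member of -14.8 kcal/mol in electronic energy between the reactant and the product, each at its lowest located minimum at ωB97M-V/def2-TZVP//B3LYP-D3(BJ)/def2-SVP in the gas phase and a reaction energy for the hydrogen member of -14.6 kcal/mol in electronic energy between the reactant and the product, each at its lowest located minimum at ωB97M-V/def2-TZVP//B3LYP-D3(BJ)/def2-SVP in the gas phase. The remaining value is a reaction energy for the phenoxy member of -15.7 kcal/mol in electronic energy between the reactant and the product, each at its lowest located minimum at ωB97M-V/def2-TZVP//B3LYP-D3(BJ)/def2-SVP in the gas phase.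

Where on the path does the saddle point stand? By bond order is meant the Wiberg bond order in the IAO basis, at B3LYP-D3(BJ)/def2-SVP. The transition state is central in all five members. In bond order, the two forming and breaking bonds have made 53% of their change in bond order on average at the transition state of the 4-cyanophenyl member, and the two forming and breaking bonds have made 53% of their change in bond order on average at the transition state of the hydrogen member. For the two bonds taken one against the other, at the transition state of the hydrogen member, C4-O9 and C4-S8 are about equally far along. Likewise, C4-O9 and C4-S8 are about equally far along at the transition state of the phenoxy member, and at the transition state of the phenyl member, C4-O9 and C4-S8 are about equally far along.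

How evenly do the bonds change in each member? The optimised saddle points carry a synchronicity of 0.96 at the transition state of the hydrogen member, a synchronicity of 0.97 at the transition state of the phenoxy member and a synchronicity of 0.97 at the transition state of the phenyl member. The two structures with a cyano group have a synchronicity of 0.99 at the transition state of the 4-cyanophenyl member and a synchronicity of 0.99 at the transition state of the 3-cyanophenyl member.

Then the distances: how long are C4-S8 and C4-O9 at the transition state? The members with a cyano group show lengths of 2.28 Å for C4-S8 and 1.83 Å for C4-O9 at the transition state of the 4-cyanophenyl member and lengths of 2.29 Å for C4-S8 and 1.83 Å for C4-O9 at the transition state of the 3-cyanophenyl member. Then come lengths of 2.30 Å for C4-S8 and 1.85 Å for C4-O9 at the transition state of the phenyl member, lengths of 2.31 Å for C4-S8 and 1.85 Å for C4-O9 at the transition state of the hydrogen member and lengths of 2.31 Å for C4-S8 and 1.85 Å for C4-O9 at the transition state of the phenoxy member.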